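Which bonds have to be made and broken, and between which labelled atoms, in `[F:7][C:2][F:6].CC(C)(c1ccc(C(F)(F)F)cc1)[C:9]#[CH:8]>>CC(C)(c1ccc(C(F)(F)F)cc1)[C:9]1=[CH:8][C@@:2]1([F:7])[F:6]`?

The step drawn here, read from left to right, is an addition of a singlet carbene to an alkyne (a cyclopropene forms).

Two bonds have to be made, C2-C8 and C2-C9, and no bond is drawn as broken. C8-C9 is drawn triple on the left and double on the right.

The left side holds two molecules, each uncharged as drawn. The carbene `[F:7][C:2][F:6]` is built around one carbon, C2, which is bonded to the two fluorine atoms F6 and F7 and to nothing else; it bears no hydrogen. The alkyne `[CH:8]#[C:9]C(C)(C)c1ccc(C(F)(F)F)cc1` ends in C8, which bears one hydrogen and is joined to C9. The other neighbour of C9 is a carbon that bears two methyl groups and a benzene ring, and that ring has a trifluoromethyl group in the para position.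

The right side is one molecule, the cyclopropene `CC(C)([C:9]1=[CH:8][C:2]1([F:7])[F:6])c1ccc(C(F)(F)F)cc1`, which contains a three-membered ring. Its ring atoms are C2, C8 and C9. C2 now has four bonds, to F6, F7, C8 and C9, and both fluorine atoms stand on this one ring carbon. The ring's double bond lies between C8 and C9, with the hydrogen on C8 and the carbon bearing the methyl groups and the benzene ring on C9.

Electronic energies in the gas phase are used throughout; reaction energies are differences between the separate, relaxed molecules of the two sides; one set of geometries, optimised at B3LYP-D3(BJ)/def2-SVP, serves both levels. From B3LYP-D3(BJ)/def2-SVP to B3LYP-D3(BJ)/def2-TZVP this step's reaction energy goes from -58.3 kcal/mol to -49.7 kcal/mol, a shift of +8.6 kcal/mol. For this class (239 counted steps), the same change of level shifts the reaction energy by +8.1 kcal/mol in the median, by +6.8 kcal/mol to +9.2 kcal/mol in eight of ten; this step is among those counted and lies inside that span. For a further step of this class, the class's rule gives that step's reaction energy at B3LYP-D3(BJ)/def2-TZVP as the one at B3LYP-D3(BJ)/def2-SVP plus 8.1 kcal/mol, with a margin of 1.3 kcal/mol, that span's farthest reach from its median; that margin is on the change of level alone. Worked on this step, -58.3 kcal/mol plus 8.1 kcal/mol makes -50.2 kcal/mol; at B3LYP-D3(BJ)/def2-TZVP the calculation gives -49.7 kcal/mol; the difference, 0.5 kcal/mol, is inside the margin.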